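The groups on the reacting atoms can be read off the reaction as drawn, `C[C:4]#[N+:3][CH2-:8].CO/[CH:5]=[CH:9]/C=O>>CO[C@@H:5]1[C:4](C)=[N:3][CH2:8][C@H:9]1C=O`. The step drawn here, read from left to right, is a 1,3-dipolar cycloaddition of a nitrile ylide to an alkene. The nitrile ylide `C[C:4]#[N+:3][CH2-:8]` has three atoms in its reacting chain: C4, N3 and C8. C4 carries a methyl group, has no hydrogen and is joined to N3 by a triple bond. N3 bears the formal positive charge and has no substituent beyond these two carbons. C8 is a methylene end with two hydrogens and the formal negative charge. The alkene `CO/[CH:5]=[CH:9]/C=O` has two reacting atoms, C5 and C9, each with one hydrogen. C5 bears a methoxy group through its oxygen, and C9 bears a formyl group, whose carbonyl carbon is attached directly to C9. These two substituents are drawn on opposite sides of the double bond. The ends of the chain meet the two alkene carbons: C4 pairs with C5, the carbon with the methoxy group, and C8 pairs with C9, the carbon with the formyl group. Two bonds form, C4-C5 and C8-C9, and C5-C9 drops to a single bond. Every atom of both molecules stays in the product `CO[C@@H:5]1[C:4](C)=[N:3][CH2:8][C@H:9]1C=O`, which has a new five-membered ring made of N3, C4, C5, C9 and C8. In this ring C4 keeps its methyl group and has a double bond to N3, C5 and C9 are stereocentres with drawn configurations, and neither formal charge remains. Barriers from the complex of the two partners, in electronic energy, in the gas phase, on geometries optimised at B3LYP-D3(BJ)/def2-SVP. At B3LYP-D3(BJ)/def2-SVP the saddle point lies 0.8 kcal/mol below the separated molecules and above the complex to which they first bind, 7.0 kcal/mol below them: the barriers here count from that complex. One caution: in a basis of this size each partner borrows the other's basis functions once the two are close, which lowers the complex and the transition state by a few kcal/mol against the separated molecules (basis-set superposition). This step's barrier is 6.2 kcal/mol at B3LYP-D3(BJ)/def2-SVP and 6.9 kcal/mol at ωB97M-V/def2-TZVP: it moves by +0.7 kcal/mol. That move has a median of +1.3 kcal/mol in its class (193 steps computed alike) and runs from +0.5 kcal/mol to +1.9 kcal/mol in eight of ten: this step lies inside that span. The barrier at B3LYP-D3(BJ)/def2-SVP with the class's median added came within 0.8 kcal/mol of the barrier at ωB97M-V/def2-TZVP in eight of ten or more of these steps: allow for as much on a next step of the class. On this step itself 6.2 kcal/mol with the median added gives 7.5 kcal/mol, 0.6 kcal/mol from the 6.9 kcal/mol at ωB97M-V/def2-TZVP: within that allowance; without the median added the miss is 0.7 kcal/mol; this step is one of the 193 steps counted.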